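`CC(=O)N[CH2:9][CH2:7][Se@@:6](C)=[O:2]`

One group is all that changes between the two structures in front of you: the group on C9. In the first molecule, `CC(=O)NCC[Se@@](C)=O`, it is acetamido, attached through its nitrogen; in the second, `C[Se@](=O)CCc1ccco1`, it is 2-furyl, attached through a ring carbon. Everything else stays put: the methyl group on selenium, the oxygen on selenium, the two-carbon link.

Now write out what happens, here for the acetamido member: `CC(=O)N[CH2:9][CH2:7][Se@@:6](C)=[O:2]>>CC(=O)N[CH:9]=[CH2:7].C[Se:6][OH:2]`. What do you read off that drawing? O2 takes H9 from C9, so H9-O2 forms and H9-C9 breaks; C7-Se6 breaks as well, Se6-O2 drops to a single bond, and C9-C7 rises to a double bond. The labels carry over to the 2-furyl member.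

Where, then, does the varied group sit? Directly on C9, an atom that hands over its hydrogen in this step, and two bonds away from Se6. So what do you want to know? How high is the barrier with each group? And does the group touch the hydrogen transfer at C9, the C7-Se6 bond at the other end of the chain, or both?

For the energies, the level is ωB97M-V/def2-TZVP//B3LYP-D3(BJ)/def2-SVP in the gas phase and the energies are given in electronic energy, unless something else is named; a barrier is counted from the reactant at its lowest located minimum. In the calculation, from the acetamido member to the 2-furyl member the barrier in electronic energy above the reactant at its lowest located minimum at ωB97M-V/def2-TZVP//B3LYP-D3(BJ)/def2-SVP in the gas phase goes down by 6.9 kcal/mol, from 30.0 kcal/mol to 23.1 kcal/mol.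

Now open up each transition state. For what comes next, bond orders are Wiberg bond orders in the IAO basis and charges are IAO charges, at B3LYP-D3(BJ)/def2-SVP. Begin at C9, where the group stands. What are H9-C9 and H9-O2 doing? At the transition state of the acetamido member, H9-C9 and H9-O2 are about equally far along, and at the transition state of the 2-furyl member, H9-C9 and H9-O2 are about equally far along. Across the pair, the two members are about the same in the H9-O2 distance, the H9-C9 distance, the charge on H9, the charge on C7 and the charge on O2, all at the transition state.

What about the other end of the chain? Look at C7-Se6, the bond to selenium. The optimised structures show that C7-Se6 at the transition state of the acetamido member, 2.46 Å, is longer than that bond at the transition state of the 2-furyl member, 2.36 Å. And where on the path do these structures stand? The transition state is central in both members. Where does the step end? As computed, the reaction energy in electronic energy between the separate, relaxed molecules of the two sides at ωB97M-V/def2-TZVP//B3LYP-D3(BJ)/def2-SVP in the gas phase for the acetamido member, 0.6 kcal/mol, is higher than that for the 2-furyl member, -0.9 kcal/mol.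

Now the charges. On C9, which carries the group, the charge on C9 at the transition state of the acetamido member, -0.19 e, is more positive than that at the transition state of the 2-furyl member, -0.31 e. At the selenium atom, the charge on Se6 at the transition state of the acetamido member, 0.73 e, is more negative than that at the transition state of the 2-furyl member, 0.78 e.

Does the charge on Se6 go along with the barrier here? In this pair the lower barrier in electronic energy above the reactant at its lowest located minimum at ωB97M-V/def2-TZVP//B3LYP-D3(BJ)/def2-SVP in the gas phase goes with the more positive charge on Se6 at the transition state.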